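Student: In this step between a ketene and cyclobutene, how far and which way is the reaction energy corrected?

Tutor: In `C[CH:2]=[C:9]=O.C1C[CH:1]=[CH:3]1>>C[C@H:2]1[C:9](=O)[C@H:3]2CC[C@@H:1]12`, a methyl group and one hydrogen sit on C2 of the ketene, while C1 and C3 of the alkene each have a ring methylene group next to them. As drawn, from left to right, this step is a [2+2] cycloaddition of a ketene with an alkene to a cyclobutanone. On the left stands `C[CH:2]=[C:9]=O`, methylketene, with C2 double-bonded to C9 and C9 double-bonded to its oxygen. Its partner `[CH:1]1=[CH:3]CC1` is cyclobutene, a ring of four carbons with its double bond between C1 and C3. On the right stands one molecule, `C[C@H:2]1[C:9](=O)[C@H:3]2CC[C@H:1]21`, in which a cyclobutanone ring and a second four-membered ring share an edge. The new bonds are C2-C1 and C9-C3. C2-C9 drops to a single bond, and C1-C3 drops to a single bond and becomes the shared edge. C9 is now the carbonyl carbon, and the methyl group stands on the ring carbon next to it. Both reaction energies are taken between the separate, relaxed molecules of the two sides, the reactant side's energy being taken off the product side's; energies, geometries and harmonic frequencies alike come from B3LYP-D3(BJ)/def2-SVP, gas phase; in this class two molecules become one. The correction of this step is +4.4 kcal/mol: its reaction energy is -32.4 kcal/mol in electronic energy and -28.0 kcal/mol with zero-point energy. Every vibration keeps some energy even at absolute zero, its zero-point energy; two molecules end as one, so free motion has turned into further vibrations, and the product side holds more zero-point energy. Across all classes, over 22,029 computed steps in which two molecules become one (none larger than 28 non-hydrogen atoms), the corrections centre on a median of +4.5 kcal/mol, with four in five between +3.4 kcal/mol and +5.6 kcal/mol; for a step whose class is not counted, that gives: electronic reaction energy plus 4.5 kcal/mol, margin 1.1 kcal/mol. That count is mostly of cycloadditions, though, and a whole class of any kind can lie outside its margin. Set apart as this class, 85 counted steps show a median correction of +4.1 kcal/mol, with +3.5 kcal/mol to +5.0 kcal/mol for four in five; this step's own correction lies inside that range. The reaction energy with zero-point energy of a further step of this class is estimated by its electronic reaction energy plus 4.1 kcal/mol, the margin being 0.9 kcal/mol (how far that range reaches from its median); the two margins come from how far the corrections scatter; the error of the level itself is in neither. This step by the coarser rule: -27.9 kcal/mol, against -28.0 kcal/mol from the calculation, a gap of 0.1 kcal/mol, inside that rule's margin of 1.1 kcal/mol. With the class known, -32.4 kcal/mol plus 4.1 kcal/mol comes to -28.3 kcal/mol, which leaves 0.3 kcal/mol to the computed -28.0 kcal/mol, inside the class's margin of 0.9 kcal/mol; of the two the rule by the count of molecules lands nearer.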